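The groups on the reacting atoms can be read straight from the drawing `COC(=O)[C:7]#[N+:9][S-:4].FC(F)(F)[C:5]#[CH:8]>>COC(=O)[c:7]1[n:9][s:4][c:5](C(F)(F)F)[cH:8]1`: a methyl ester group sits on C7, a trifluoromethyl group sits on C5, and C8 bears a hydrogen. The step drawn here, read from left to right, is a 1,3-dipolar cycloaddition of a nitrile sulfide to an alkyne.

The nitrile sulfide `COC(=O)[C:7]#[N+:9][S-:4]` is drawn as an open chain of C7, N9 and S4, with a triple bond C7-N9, a formal positive charge on N9 and a formal negative charge on S4, the terminal atom of the chain. The alkyne `[CH:8]#[C:5]C(F)(F)F` has its triple bond between C8 and C5, and C8 is the terminal carbon. The product `COC(=O)[c:7]1[cH:8][c:5](C(F)(F)F)[s:4][n:9]1` is one neutral molecule with a five-membered ring that carries the ester and trifluoromethyl groups as substituents. Two bonds are new on the product side: C7-C8 joins the ester-bearing carbon to the hydrogen-bearing alkyne carbon, and S4-C5 joins the sulfur to the carbon with the trifluoromethyl group. The ring runs C7, N9, S4, C5, C8 and back to C7. The two triple bonds of the reactants are gone, and no pair of atoms comes apart: C7-N9 and C8-C5 are drawn as ring bonds in the product. The formal charges on N9 and S4 are absent from the product.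

The energies are electronic, in the gas phase; by reaction energy is meant the difference between the separate, relaxed molecules of the two sides; both levels are run on one set of geometries, from B3LYP-D3(BJ)/def2-SVP. This step's reaction energy is -89.7 kcal/mol at B3LYP-D3(BJ)/def2-SVP and -87.2 kcal/mol at B3LYP-D3(BJ)/def2-TZVP: a shift of +2.5 kcal/mol. Over 396 counted steps of this class, the median shift is +3.0 kcal/mol, with eight of ten between +1.8 kcal/mol and +4.3 kcal/mol; this step, one of those counted, lies inside that span. With a further step of this class in hand, the class's rule gives that step's reaction energy at B3LYP-D3(BJ)/def2-TZVP as the one at B3LYP-D3(BJ)/def2-SVP plus 3.0 kcal/mol, with a margin of 1.3 kcal/mol, as far as that span reaches from the median; the margin is on the shift between the two levels alone, not on how accurate either level is. Applied to this step, the rule turns -89.7 kcal/mol into -86.7 kcal/mol (plus 3.0 kcal/mol); the value computed at B3LYP-D3(BJ)/def2-TZVP is -87.2 kcal/mol, 0.5 kcal/mol away, inside the margin. B3LYP-D3(BJ)/def2-TZVP puts this step's reaction energy too high: on the same geometries ωB97M-V/def2-TZVP gives -97.7 kcal/mol.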